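`Clc1ccc(/[CH:2]=[S+:1]/[O-:6])cc1.Br[C:8]#[CH:7]`

Five atoms, C2, S1, O6, C7 and C8, make up the ring in which the bonds change in `Clc1ccc(/[CH:2]=[S+:1]/[O-:6])cc1.Br[C:8]#[CH:7]>>Clc1ccc([C@@H:2]2[S:1][O:6][CH:7]=[C:8]2Br)cc1`. The step drawn here, read from left to right, is a 1,3-dipolar cycloaddition of a sulfine (a thiocarbonyl oxide) to an alkyne. In the first partner, C2 carries the chlorophenyl group and is drawn doubly bonded to S1, which holds a formal positive charge, while O6 holds a formal negative charge. The second partner, `[CH:7]#[C:8]Br`, is a two-carbon chain with bromine on C8 and hydrogen on C7, joined by a drawn triple bond. Two bonds form, C2-C8 and O6-C7. C2-S1 drops to a single bond. The carbon-carbon link between C7 and C8 is drawn as a double bond in the product, `Clc1ccc([C@@H]2SOC=C2Br)cc1`, a ring of five atoms.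

How high is the saddle point between these structures? From which starting point is that height counted? How far does the number move with the level of theory, and how far with a continuum medium around the molecules? Where does the path end?

Any number here needs its convention: unless something else is named, an energy here is an electronic energy at ωB97M-V/def2-TZVP on geometries from B3LYP-D3(BJ)/def2-SVP in the gas phase, and a barrier is counted from the separated molecules. For the step as drawn, the calculation gives a barrier in electronic energy above the separated molecules at ωB97M-V/def2-TZVP//B3LYP-D3(BJ)/def2-SVP in the gas phase that comes to 18.6 kcal/mol. The same saddle point also carries a barrier in electronic energy above the complex of the two partners at ωB97M-V/def2-TZVP//B3LYP-D3(BJ)/def2-SVP in the gas phase that comes to 23.2 kcal/mol.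

The distance between the two zeros can also be read at the level on which the geometries were optimised. Counted from the complex of the two partners the barrier in electronic energy at B3LYP-D3(BJ)/def2-SVP in the gas phase is 7.6 kcal/mol higher than counted from the separated molecules. Keep basis-set superposition in mind: with a double-zeta basis, partners that sit close use each other's basis functions, so the complex and the saddle point both come out a few kcal/mol too low relative to the separated molecules.

Now the level of theory, with the structures left untouched and only the energy evaluated anew. With the saddle point and the minima on both sides kept as optimised at B3LYP-D3(BJ)/def2-SVP, the barrier in electronic energy above the separated molecules in the gas phase comes to 8.8 kcal/mol at B3LYP-D3(BJ)/def2-SVP, 8.5 kcal/mol at B3LYP-D3(BJ)/6-31G(d), 15.5 kcal/mol at PBE0-D3(BJ)/def2-TZVP, 13.9 kcal/mol at ωB97X-D/def2-SVP and 18.6 kcal/mol at ωB97M-V/def2-TZVP. Each of these numbers can then be referred to the level of the geometries. Set against B3LYP-D3(BJ)/def2-SVP, B3LYP-D3(BJ)/6-31G(d)//B3LYP-D3(BJ)/def2-SVP moves the barrier, counted from the separated molecules, by 0.3 kcal/mol, which counts as about the same, both in electronic energy in the gas phase. Set against B3LYP-D3(BJ)/def2-SVP, PBE0-D3(BJ)/def2-TZVP//B3LYP-D3(BJ)/def2-SVP raises the barrier, counted from the separated molecules, by 6.7 kcal/mol, both in electronic energy in the gas phase, while set against B3LYP-D3(BJ)/def2-SVP, ωB97X-D/def2-SVP//B3LYP-D3(BJ)/def2-SVP raises the barrier, counted from the separated molecules, by 5.1 kcal/mol, both in electronic energy in the gas phase.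

What does a continuum medium do to the count? Two models were applied for each of two solvents. Going from the gas phase to a conductor-like polarizable continuum model of acetonitrile at B3LYP-D3(BJ)/def2-SVP, in electronic energy, raises the barrier, counted from the separated molecules, by 3.0 kcal/mol, and going from the gas phase to the SMD (solvation model based on density) continuum model of acetonitrile at B3LYP-D3(BJ)/def2-SVP, in electronic energy, raises the barrier, counted from the separated molecules, by 1.8 kcal/mol. For the second solvent, going from the gas phase to a conductor-like polarizable continuum model of toluene at B3LYP-D3(BJ)/def2-SVP, in electronic energy, raises the barrier, counted from the separated molecules, by 1.6 kcal/mol, while going from the gas phase to the SMD (solvation model based on density) continuum model of toluene at B3LYP-D3(BJ)/def2-SVP, in electronic energy, moves the barrier, counted from the separated molecules, by 1.0 kcal/mol, which counts as about the same.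

The path then reaches the closed ring. The step ends with a reaction energy of -59.1 kcal/mol in electronic energy between the minima at the two ends of the path at B3LYP-D3(BJ)/def2-SVP in the gas phase. The path closes with a reaction energy of -52.3 kcal/mol in electronic energy between the minima at the two ends of the path at ωB97M-V/def2-TZVP//B3LYP-D3(BJ)/def2-SVP in the gas phase.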